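Given `c1cc([NH2:1])[cH:2][nH]1>>c1cc([NH3+:1])[c-:2][nH]1`, with N1-H2 to be made and C2-H2 to be broken, what does the step do at these atoms, and how does its barrier stand among its like? In this step a hydrogen-nitrogen bond forms and a carbon-hydrogen bond breaks; the steps of its class, steps that start from one molecule, taken from two public data sets and computed anew, all share this pattern of bonds between the same elements. The sorting looks at the changing bonds and at which of them share an atom, at nothing beyond in the molecule; the members hold up to 9 non-hydrogen atoms. The reactant is an aminopyrrole, a five-membered ring of four carbons and one nitrogen, and the ring nitrogen bears a hydrogen. The amino group, with N1 as its nitrogen, hangs on a ring carbon. That ring carbon is bonded on one side to C2 and on the other to an unlabelled ring carbon that bears a hydrogen. C2 stands between the amino-bearing carbon and the ring nitrogen, and H2 is the one hydrogen it bears. N1 bears two hydrogens and no formal charge in the reactant. N1 and C2 are not bonded to each other: they share one neighbour, the amino-bearing carbon, and H2 has to pass across that carbon from one atom to the other. One molecule goes in and one comes out. In the product N1-H2 is the new bond: N1 bears three hydrogens and a formal positive charge, and C2 bears no hydrogen and a formal negative charge. Counted from the minimum at the reactant end of the path: electronic energies, gas phase, geometries from B3LYP-D3(BJ)/def2-SVP throughout. -0.4 kcal/mol: by so much this step's barrier moves from B3LYP-D3(BJ)/def2-SVP, 74.3 kcal/mol, to ωB97M-V/def2-TZVP, 73.9 kcal/mol. Of its class 223 steps are computed alike: for them that move has a median of -0.8 kcal/mol, and eight of ten lie between -2.2 kcal/mol and +1.9 kcal/mol: this step lies inside that span. Here the allowance outweighs the class's median move, -0.8 kcal/mol; what carries over to a next step computed alike is the barrier at B3LYP-D3(BJ)/def2-SVP plus the class's median, with an allowance of 2.7 kcal/mol, as an estimate of the barrier at ωB97M-V/def2-TZVP: the sum lay that near in eight of ten or more of the steps counted. Taken as it is, this step's barrier at B3LYP-D3(BJ)/def2-SVP misses the one at ωB97M-V/def2-TZVP by 0.4 kcal/mol; once the median is added the distance is 0.4 kcal/mol (the sum: 73.5 kcal/mol): within the allowance. This step belongs to the 223 steps counted.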